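In `CC[C:1](=O)[N:4](C)/[CH:3]=[N:6]/CC(C)C`, the carbonyl carbon C1 carries an ethyl group and is bonded to N4. N4 has three carbon neighbours: C1, C3 and the carbon of a methyl group. C3 bears one hydrogen and is joined by a double bond to N6, and N6 has two neighbours, C3 and the methylene carbon of an isobutyl group. Neither nitrogen carries a hydrogen. The step as drawn is `CC[C:1](=O)[N:4](C)/[CH:3]=[N:6]/CC(C)C>>CC[C:1](=O)[N:6](CC(C)C)/[CH:3]=[N:4]/C`. As drawn, from left to right, this step is a 1,3-shift of an acyl group between the two nitrogens of an amidine. In the drawing, C1-N6 forms and C1-N4 breaks, while N4-C3 rises to a double bond and C3-N6 drops to a single bond. The ethyl group and the carbonyl oxygen stay on C1, the methyl group stays on N4, and the isobutyl group stays on N6. In `CC[C:1](=O)[N:6](/[CH:3]=[N:4]/C)CC(C)C`, N6 therefore holds the acyl group, and N4 keeps its methyl group beside the new double bond to C3.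

How high is the barrier of this step? From which point on the path is it counted, and how far does the number move with the level of theory and with the medium?

Throughout this discussion, energies are given in electronic energy at ωB97M-V/def2-TZVP//B3LYP-D3(BJ)/def2-SVP in the gas phase and a barrier is counted from the reactant at its lowest located minimum, unless something else is named. The calculation assigns this step a 40.9 kcal/mol barrier at ωB97M-V/def2-TZVP//B3LYP-D3(BJ)/def2-SVP in the gas phase, in electronic energy, above the reactant at its lowest located minimum.

Where does the count begin? The path reaches a minimum of its own at the reactant end, and this is a second starting point. The same saddle point also carries a 37.3 kcal/mol barrier at ωB97M-V/def2-TZVP//B3LYP-D3(BJ)/def2-SVP in the gas phase, in electronic energy, above the minimum at the reactant end of the path.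

The next question concerns the method applied to one fixed set of geometries. The barrier in electronic energy above the reactant at its lowest located minimum in the gas phase, always with the saddle point and the minima on both sides as optimised at B3LYP-D3(BJ)/def2-SVP, comes to 39.7 kcal/mol at B3LYP-D3(BJ)/def2-SVP, 40.1 kcal/mol at B3LYP-D3(BJ)/def2-TZVP, 43.0 kcal/mol at M06-2X/def2-TZVP, 38.4 kcal/mol at PBE0-D3(BJ)/def2-SVP and 40.9 kcal/mol at ωB97M-V/def2-TZVP. Each of these values can then be read against the level of the geometry itself. In electronic energy in the gas phase, the change from B3LYP-D3(BJ)/def2-SVP to B3LYP-D3(BJ)/def2-TZVP//B3LYP-D3(BJ)/def2-SVP moves the barrier, counted from the reactant at its lowest located minimum, by 0.4 kcal/mol: the two values count as about the same. A second comparison runs against the same reference: in electronic energy in the gas phase, the change from B3LYP-D3(BJ)/def2-SVP to M06-2X/def2-TZVP//B3LYP-D3(BJ)/def2-SVP raises the barrier, counted from the reactant at its lowest located minimum, by 3.3 kcal/mol. The third runs against it as well: in electronic energy in the gas phase, the change from B3LYP-D3(BJ)/def2-SVP to PBE0-D3(BJ)/def2-SVP//B3LYP-D3(BJ)/def2-SVP lowers the barrier, counted from the reactant at its lowest located minimum, by 1.3 kcal/mol.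

Last comes the medium. The barrier, counted from the reactant at its lowest located minimum, falls by 2.1 kcal/mol on the way from the gas phase into a conductor-like polarizable continuum model of acetonitrile, at B3LYP-D3(BJ)/def2-SVP, in electronic energy. A further comparison runs alongside it: the barrier, counted from the reactant at its lowest located minimum, falls by 1.8 kcal/mol on the way from the gas phase into the SMD (solvation model based on density) continuum model of acetonitrile, at B3LYP-D3(BJ)/def2-SVP, in electronic energy. For the other solvent in the comparison, the barrier, counted from the reactant at its lowest located minimum, moves by 1.0 kcal/mol on the way from the gas phase into the SMD (solvation model based on density) continuum model of toluene, at B3LYP-D3(BJ)/def2-SVP, in electronic energy: the two values count as about the same.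

Where does the step lead? The step carries a -1.4 kcal/mol reaction energy at B3LYP-D3(BJ)/def2-SVP in the gas phase, in electronic energy, between the minima at the two ends of the path. The calculation closes with a -0.7 kcal/mol reaction energy at ωB97M-V/def2-TZVP//B3LYP-D3(BJ)/def2-SVP in the gas phase, in electronic energy, between the minima at the two ends of the path.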